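`CO[C:7]1=[CH:9][C@@H:3](OC(C)(C)C)[C:1]1=O`

The four-membered ring of the reactant carries substituents on three of its four carbons. A methoxy group sits on C7, one end of the ring double bond to C9, and C9 itself bears only hydrogen. A tert-butoxy group sits on C3, the saturated ring carbon, which also holds one hydrogen. C1 is the carbonyl carbon, and it is bonded to both C7 and C3.

The step as drawn is `CO[C:7]1=[CH:9][C@@H:3](OC(C)(C)C)[C:1]1=O>>CO[C:7](/[CH:9]=[CH:3]/OC(C)(C)C)=[C:1]=O`. The step drawn here, read from left to right, is an electrocyclic ring opening of a cyclobutenone to a vinylketene.

The two structures fix the bookkeeping. C1-C3 breaks. C1-C7 rises to a double bond, C9-C3 rises to a double bond, and C7-C9 drops to a single bond. The methoxy group stays on C7, the tert-butoxy group stays on C3, and the oxygen stays on C1.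

The saddle point and the minima on both sides were optimised at B3LYP-D3(BJ)/def2-SVP, and every other level named here is a single point on those geometries. How high does the saddle point lie at the geometry's own level? What do the single points give for the same saddle point? And what does each level give for the energy between the ring and the open chain? Which level is right lies outside what these calculations show.

The level is B3LYP-D3(BJ)/def2-SVP in the gas phase and the energies are given in electronic energy, unless something else is named; a barrier is counted from the reactant at its lowest located minimum. For the opening of this ring, the calculation finds a 24.6 kcal/mol barrier in electronic energy above the reactant at its lowest located minimum at B3LYP-D3(BJ)/def2-SVP in the gas phase. A single point with the same functional family and another basis set returns a 22.7 kcal/mol barrier in electronic energy above the reactant at its lowest located minimum at B3LYP-D3(BJ)/def2-TZVP//B3LYP-D3(BJ)/def2-SVP in the gas phase. The remaining level, a different functional on a different basis set, brings a 28.3 kcal/mol barrier in electronic energy above the reactant at its lowest located minimum at M06-2X/6-311+G(d,p)//B3LYP-D3(BJ)/def2-SVP in the gas phase.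

What of the two end points themselves? Between the ring and the open chain, the calculation has a 9.1 kcal/mol reaction energy in electronic energy between the separate, relaxed molecules of the two sides at B3LYP-D3(BJ)/def2-SVP in the gas phase. The second level has a 7.1 kcal/mol reaction energy in electronic energy between the separate, relaxed molecules of the two sides at B3LYP-D3(BJ)/def2-TZVP//B3LYP-D3(BJ)/def2-SVP in the gas phase. The third level has a 10.7 kcal/mol reaction energy in electronic energy between the separate, relaxed molecules of the two sides at M06-2X/6-311+G(d,p)//B3LYP-D3(BJ)/def2-SVP in the gas phase.

How far does each single point stand from the geometry's own level for the barrier? Taking the levels in the same order, set against B3LYP-D3(BJ)/def2-SVP, B3LYP-D3(BJ)/def2-TZVP//B3LYP-D3(BJ)/def2-SVP lowers the barrier, counted from the reactant at its lowest located minimum, by 2.0 kcal/mol, both in electronic energy in the gas phase. For the remaining level, set against B3LYP-D3(BJ)/def2-SVP, M06-2X/6-311+G(d,p)//B3LYP-D3(BJ)/def2-SVP raises the barrier, counted from the reactant at its lowest located minimum, by 3.6 kcal/mol, both in electronic energy in the gas phase.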